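What does the transition state of the step `CC(=O)C[C@:3]1([N:6](C)C)[N:8]=[N:5]1>>CC(=O)C[C:3][N:6](C)C.[N:8]#[N:5]` look like at its two breaking bonds, and what does it cost to reach it?

As drawn, from left to right, this step is a loss of dinitrogen from a diazirine to a carbene.

The reactant `CC(=O)C[C:3]1([N:6](C)C)[N:8]=[N:5]1` contains a three-membered ring. C3 carries the ring nitrogens N8 and N5, the dimethylamino group through N6, and a methylene group that leads on to a ketone carbonyl. Two bonds break, C3-N8 and C3-N5, and the drawn double bond N8-N5 becomes the triple bond of `N#N`. C3 stays behind in `CC(=O)C[C:3][N:6](C)C`, still bonded to N6 and to the methylene group. Both ring bonds at C3 are drawn as single bonds. Do they give way evenly, and what happens at N6, the amino nitrogen next to C3?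

By bond order is meant the Wiberg bond order in the IAO basis, by charge the IAO charge, at B3LYP-D3(BJ)/def2-SVP. The reactant end of the path has a C3-N8 distance of 1.46 Å at the reactant end of the path and a C3-N5 distance of 1.48 Å. The optimised transition state shows C3-N8 at 1.64 Å and C3-N5 at 1.96 Å at the transition state. Its bond orders are a C3-N8 bond order of 0.77 and a C3-N5 bond order of 0.53. In terms of progress, C3-N8 stands at 20% of its change in bond order, and C3-N5 stands at 41% of its change in bond order. At the transition state, C3-N8 is less advanced than C3-N5. The two breaking bonds have made 30% of their change in bond order on average at the transition state, and the transition state is early. The path runs in one stage. At the remaining bonds, the transition state has a C3-N6 bond order of 1.33 at the transition state and an N8-N5 bond order of 2.23.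

Which way does the charge on C3 go? The calculation places C3 with a charge of 0.24 e at the reactant end of the path and C3 with a charge of 0.07 e at the transition state.

What remains is the height of the climb and the end of the step. What follows is free energy (low modes after Grimme, 1 atm) at ωB97M-V/def2-TZVP on geometries from B3LYP-D3(BJ)/def2-SVP in the gas phase wherever nothing else is named, with each barrier counted from the reactant at its lowest located minimum. The calculation gives a 17.7 kcal/mol barrier in free energy (low modes after Grimme, 1 atm) above the reactant at its lowest located minimum at ωB97M-V/def2-TZVP//B3LYP-D3(BJ)/def2-SVP in the gas phase. For the whole step, the computed figure is a reaction energy of -34.2 kcal/mol in free energy (low modes after Grimme, 1 atm) between the separate, relaxed molecules of the two sides at ωB97M-V/def2-TZVP//B3LYP-D3(BJ)/def2-SVP in the gas phase.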